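The reactant `COC(OC)[C@H:1]([CH2:2][CH:4]=[CH2:6])[CH:7]=[CH2:3]` is a chain of six reacting carbons with a vinyl group at each end. C1, the only stereocentre, carries three carbon groups: the dimethoxymethyl group, the vinyl group made of C7 and C3, and the allyl group that begins at C2 and runs through C4 to the methylene end C6. C3 and C6 are both unsubstituted methylene ends, and the two methoxy groups sit one carbon away from the reacting atoms. In the product `COC(OC)/[CH:1]=[CH:7]\[CH2:3][CH2:6][CH:4]=[CH2:2]` the acetal carbon is attached to a double bond, and the other double bond stands at the end of the chain. Comparing the two drawings gives the changes. C2-C1 breaks and C6-C3 forms. C1-C7 rises to a double bond and C7-C3 drops to a single bond. C4-C2 rises to a double bond and C6-C4 drops to a single bond. The six reacting atoms form a ring at the transition state, and its shape is a boat.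

The forecaster reasoned that the acetal carbon is saturated and could lend no strong support to a radical-like or charge-separated transition state. It reasoned that both parts are plain allyl fragments without polarisation, so that the breaking and the forming of the two sigma bonds should go together. From the same argument one would expect a single stage and a transition state that is central. For the height, the forecaster argued that the parent rearrangement is already demanding in the chair form, and it thought that the boat form would cost extra. The forecaster assumed that the acetal group would change this picture only slightly.

Following the path calls for two conventions. On energies, what follows is electronic energy at B3LYP-D3(BJ)/def2-SVP in the gas phase wherever nothing else is named, with each barrier counted from the minimum at the reactant end of the path. On bonding, the bond orders are of Wiberg's kind, in the IAO basis and the charges are IAO charges. The place to look at the reactant end of the path is the pair of sigma bonds, the old one at C1 and the gap between the two methylene ends: at 1% of the stretch of the path in which the bonds change the electronic energy at B3LYP-D3(BJ)/def2-SVP in the gas phase is 19.4 kcal/mol above the minimum at the reactant end of the path, with C6-C3 at 2.70 Å (bond order 0.03), C2-C1 at 1.68 Å (0.89). The next thing to ask is how high the top of the path lies. The saddle point stands at a barrier of 40.8 kcal/mol in electronic energy above the minimum at the reactant end of the path at B3LYP-D3(BJ)/def2-SVP in the gas phase. A single-point energy on the same geometry gives a barrier of 47.6 kcal/mol in electronic energy above the minimum at the reactant end of the path at ωB97M-V/def2-TZVP//B3LYP-D3(BJ)/def2-SVP in the gas phase. As to the height, the blind forecast of 39.0 kcal/mol for the barrier in electronic energy above the minimum at the reactant end of the path at B3LYP-D3(BJ)/def2-SVP in the gas phase was 1.8 kcal/mol too low, which counts as a hit. Where on the path does this top lie? The transition state comes at 51% of the stretch of the path in which the bonds change. On the position, then, the blind forecast that the transition state would be central holds: judged by how far the bond changes have come, the transition state is central. The shape of the profile is the next matter: the forecast that the path would run in one stage holds: the path has a single stage. What remains is the sequence of the two sigma bonds. The forecast that the two bonds would change together along the path is left without a verdict here. Beyond the top the same two distances are the ones to watch, now with the roles of the two ends of the ring exchanged, and near the product end at 97% of the stretch of the path in which the bonds change the electronic energy at B3LYP-D3(BJ)/def2-SVP in the gas phase is 20.2 kcal/mol above the minimum at the reactant end of the path, with C6-C3 at 1.69 Å (bond order 0.90), C2-C1 at 2.65 Å (0.03).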